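A: Take what the forecaster could see: the reactant `C1[C@H]2C[CH2:9][O:1][C@@H]12`, the two products `C1[C@H]2C[C-:9]=[O+:1][C@@H]12` and `[H][H]`, and the list of bonds that change. It saw no number of any calculation.

B: Read the drawing for me.

A: C9 is a methylene carbon next to the ring oxygen O1. It bears H9a and H9b. C9-H9a breaks, C9-H9b breaks, and H9a-H9b forms. In the product C9 is drawn with a negative formal charge and a double bond to O1, which is drawn positive.

B: And the reacting atoms?

A: C9, H9a and H9b, a ring of three atoms at the transition state.

B: How did the forecaster get from there to a barrier?

A: The forecaster reasoned that two carbon-hydrogen bonds are given up for one new bond between the hydrogens, so the step should be costly. It thought that the only help would come from the lone pair on the neighbouring oxygen. The forecaster judged that the fused three-membered ring would matter little for the barrier. It expected a barrier above the reaction energy, and it expected the oxygen to moderate that barrier somewhat.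

B: What about the look of the transition state?

A: The forecaster argued that the product should lie high above the reactant, so the transition state would be late. It expected both bonds from C9 to hydrogen to be long. It also expected the two to be unequal, with C9-H9b guessed as the more stretched one.

B: Fair enough. Now the calculation.

The saddle point and the energies at B97-D3/def2-mSVP are those of the data set of Grambow, Pattanaik and Green: electronic energies in the gas phase, each side as the set optimised it, the molecules of a side together as one complex. The set checked that the motion of the imaginary mode fits the bonds that change and reports no path followed down from the saddle point. Bond orders (Wiberg, IAO basis) and IAO charges are ours, at B3LYP-D3(BJ)/def2-SVP on the set's geometries, as is any energy named at that level.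

A: Begin with the geometry. In the reactant the optimised structure has a C9-H9a distance of 1.10 Å in the reactant and a C9-H9b distance of 1.10 Å.

B: What does C9-H9a look like at the saddle point?

A: There one finds a C9-H9a distance of 1.21 Å at the transition state. On this bond, the forecast of 1.55 Å for C9-H9a was 0.34 Å too long.

B: And the other hydrogen?

A: For H9b the geometry shows a C9-H9b distance of 1.87 Å. The forecast of 1.75 Å for C9-H9b was 0.12 Å too short, which counts as a hit.

B: Set the two side by side.

A: C9-H9a at the transition state, 1.21 Å, is shorter than C9-H9b, 1.87 Å. The pair of hydrogens comes with an H9a-H9b distance of 1.04 Å at the transition state, against an H9a-H9b distance of 0.75 Å in the products' complex.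

B: Do the bond orders tell of the same inequality?

A: The bond order of C9-H9a at the transition state, 0.64, is larger than that of C9-H9b, 0.53. Beside them stand a bond order of 0.31 for H9a-H9b at the transition state and a bond order of 1.23 for C9-O1.

B: Any movement of charge on H9b?

A: The charges give H9b with a charge of 0.11 e in the reactant and H9b with a charge of -0.12 e at the transition state.

B: The mode?

A: The saddle point has a single imaginary frequency of 1079i cm-1.

B: Then the energies.

A: The computed balance of the step is a reaction energy of 65.1 kcal/mol. The way back has a reverse barrier of 16.0 kcal/mol above the products' complex.

B: And the second level?

A: That one yields a barrier of 85.3 kcal/mol above the reactant at B3LYP-D3(BJ)/def2-SVP//B97-D3/def2-mSVP.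

B: Which value does the forecast answer to?

A: The data set's own, a barrier of 81.1 kcal/mol above the reactant. Concerning that height, the blind forecast of 88.0 kcal/mol for the barrier was 6.9 kcal/mol too high.

B: How far have the bonds come at the saddle point?

A: Bond by bond: H9a-H9b has made 31% of its change in bond order at the transition state, and C9-H9a has made 33% of its change in bond order. For the third, C9-H9b has made 44% of its change in bond order.

B: Averaged?

A: On average the three forming and breaking bonds stand at 36% of their change in bond order.

B: Where does that place the transition state?

A: As to its position, the blind forecast that the transition state would be late does not hold: this is an early transition state.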